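The two reactants are `C[C:6](O)=[O:5]` and `C[N:1](N)[C:4](=O)O`; the product is the single molecule `C[C:6](O)([O:5][C:4](=O)O)[N:1](C)N`. In the first, C6 carries a methyl group, a hydroxyl group and the doubly bonded oxygen O5. In the second, N1 carries a methyl group and an amino group and is bonded to C4, the carbon of a carboxyl group. Between the drawn structures N1-C6 forms, C4-O5 forms and N1-C4 breaks, while C6-O5 drops to a single bond. The reacting atoms N1, C4, O5 and C6 form a ring of four atoms at the transition state. No hydrogen changes its place between the two drawings.

The forecaster reasoned that a ring of this size would allow only poor orbital overlap. It reasoned further that both reactants would give up the delocalisation of their carbonyl groups. To the forecaster, C6 was a weak electrophile and O5 a weak nucleophile, and the product should lie above the reactants in energy. The forecaster thought that the amino group next to N1 would make the nitrogen somewhat more nucleophilic, and that attraction between the acid groups would take something off the height. A high barrier was therefore expected. On geometry, the forecaster argued that an energetically costly reaction should have a late saddle point. It expected N1 to bridge C4 and C6, with the new bond to C6 substantially made and the old bond to C4 stretched beyond its amide-like length. The forecaster concluded that the forming bond would be the further along of the two.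

Bond orders (Wiberg, IAO basis) and IAO charges are ours, at B3LYP-D3(BJ)/def2-SVP on the geometries of the RGD1 data set. The saddle point and the energies are that set's own: electronic energies at B3LYP-D3/TZVP in the gas phase, each side as the set optimised it, each molecule on its own. The set assigned the saddle point to this reaction with a trained classifier, and it reports no path followed from it at a DFT level.

The optimised saddle point has lengths of 1.69 Å for N1-C6 and 1.85 Å for C4-O5 and 1.59 Å for N1-C4 at the transition state. For the new bond to nitrogen, the forecast of 1.60 Å for N1-C6 was 0.09 Å too short, which counts as a hit. The forecast of 1.75 Å for N1-C4 was 0.16 Å too long. How far has each bond come in terms of bond order? On the two forming bonds, the bond order of N1-C6 at the transition state, 0.65, is larger than that of C4-O5, 0.39. Expressed as shares, C4-O5 stands at 36% of its change in bond order at the transition state, and N1-C4 and C4-O5 are about equally far along at the transition state. The two bonds at nitrogen set side by side: the blind forecast that N1-C6 would be further along than N1-C4 at the transition state holds: at the transition state, N1-C4 is less advanced than N1-C6; by the shares of their change, 67% for N1-C6 and 37% for N1-C4. Over the ring, the three forming and breaking bonds have made 47% of their change in bond order on average, and the transition state is central.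

How high does this saddle point stand? The data set's energies yield a barrier above the separate reactants that comes to 38.4 kcal/mol. As to that height, the blind forecast of 47.0 kcal/mol for the barrier was 8.6 kcal/mol too high. Comparing the two sides brings a reaction energy that comes to 5.7 kcal/mol. The way back from the adduct meets a reverse barrier of 32.8 kcal/mol above the product.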